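Bonds to make and break, read off `Clc1ccc(-c2cccc[n:4]2)cc1.C[C:9](=[O:5])[O:1][OH:2]>>Clc1ccc(-c2cccc[n+:4]2[O-:2])cc1.C[C:9]([OH:5])=[O:1]`: N4-O2 and H2-O5 form, O2-H2 and O2-O1 break. The step drawn here, read from left to right, is an oxidation of a pyridine at nitrogen to its N-oxide by a peracid.

Two molecules stand on the left, and the nitrogen partner is `Clc1ccc(-c2cccc[n:4]2)cc1`. Its pyridine ring has six members. A phenyl ring hangs on the ring carbon next to the nitrogen, and that phenyl ring has chlorine at the position para to the link. N4 has two ring carbons as neighbours, bears no hydrogen and no formal charge, and has no bond to oxygen.

The peracid is `C[C:9](=[O:5])[O:1][OH:2]`, peracetic acid, also free of formal charges. C9 carries a methyl group, a double bond to O5 and a single bond to O1. O1 is tied to O2 by the peroxide link, and O2 is the end oxygen, holding H2.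

Now the changes at each atom. O2 gives up both of its bonds, to O1 and to H2, and its one new partner is N4. H2 stays within the atoms of the peracid: its new bond joins it to O5, the carbonyl oxygen of its own molecule. On the acid's carbon, C9-O5 drops to a single bond and O1-C9 rises to a double bond.

New on the right is `[O-:2][n+:4]1ccccc1-c1ccc(Cl)cc1`: N4 now bears O2, with a formal plus charge on N4 and a formal minus charge on O2. Beside it stands `CC(=O)O`, acetic acid.

The class here is one where two molecules meet at the saddle point; the barriers stand above the separated molecules, and B3LYP-D3(BJ)/def2-SVP supplied energies, geometries and harmonic frequencies, for ideal gases at 298.15 K, 1 atm each. Three terms lead from the electronic barrier to the free energy of activation: zero-point energy, thermal enthalpy, and minus the temperature times the entropy, each as a change. This step shows 11.8 kcal/mol as electronic barrier and 23.7 kcal/mol in free energy, hence a correction of +11.9 kcal/mol. Two molecules become one unit at the saddle point, so free motion turns into vibration: the entropy term alone comes to +12.2 kcal/mol. Four in five corrections among 58 counted steps of this class fall between +9.7 kcal/mol and +12.4 kcal/mol; the median is +10.2 kcal/mol; the step told here lies inside that range. The class's lesson for a further step: electronic barrier plus 10.2 kcal/mol for the barrier in free energy; a margin of 2.2 kcal/mol covered at least four in five counted steps. Checked on this step itself: 22.0 kcal/mol from the rule, 23.7 kcal/mol from the calculation, a distance of 1.7 kcal/mol, inside the margin. This step's electronic barrier is better taken from ωB97M-V/def2-TZVP, which on the same geometries gives 23.0 kcal/mol.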